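A: How high is the barrier in this molecule?

B: Let us begin with the drawing. `[n:9]1[c:7](-[c:5]2[cH:6]cc(o2)[N+](=O)[O-])[c:2]([cH:12]nc1)-[c:11]1[c:1](ccc[cH:3]1)[F:10]`

A: I read three rings in a row. A furan ring carries a nitro group on the carbon beside its oxygen. C5 of that furan ring is bonded to C7 of a pyrimidine ring, and C2, the ring neighbour of C7, carries a fluorobenzene ring through C2-C11.

B: Both energies and geometries were computed with OrbMol v2, a neural network potential.

A: The pyrimidine ring sits in the middle, then, with its two substituents on adjacent atoms. Which bond do we follow?

B: We follow C2-C11, the link between the pyrimidine ring and the fluorobenzene ring. What happens here is a rotation around the bond between two aromatic rings, by way of the flat form.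

A: Which atoms flank that bond, and which of them meet on the way through?

B: Around C2-C11, C1 bears a fluorine, C3 bears a hydrogen, C7 bears an aryl ring and C12 bears a hydrogen. Going through the plane brings C7 past C3 and C12 past C1.

A: The drawing leaves the shape open. How far do the rings turn?

B: Before the turn the twist of one ring against the other is about 60°, at the transition state 6°, after the turn about 65°. The torsion angle C7-C2-C11-C1 measures 172° in the transition state.

A: And the furan ring on C7, does it sit still during all this?

B: The group joined through C5-C7 turns as well.

A: How tight are the two passages?

B: Where C7 passes C3, the nearest approach is C5···H3 at 2.19 Å. Where C12 passes C1, H12···F10 closes to 1.99 Å at the transition state.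

A: Does the bond C2-C11 itself respond?

B: At the transition state C2-C11 is 1.50 Å; it is 1.48 Å before the turn and 1.48 Å after the turn.

A: Now back to my opening question. What do the energies say?

B: Gas-phase electronic energy is meant, measured from the first minimum, unless noted. The path runs through a saddle point 13.2 kcal/mol above the start in electronic energy. A single initial conformer underlies the barrier.

A: And with thermal terms included?

B: The calculation gives 14.0 kcal/mol as the free energy of activation at 298 K (low modes after Grimme).

A: Where does the step end?

B: The step ends 3.1 kcal/mol above its start in electronic energy. In free energy at 298 K, end minus start is 2.8 kcal/mol. The same path also has a barrier of 10.1 kcal/mol in electronic energy for the way back.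

A: What was the network behind these values built to follow?

B: The potential approximates ωB97M-V with def2-TZVPD.

A: Does this path cover every way through the plane?

B: A second flat form, C7 beside C1, was left out.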